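The first thing to take in is the reaction as drawn: `COC(=O)OC/[C:4]([CH2:9]OC(=O)OC)=[O+:3]/[O-:1]>>COC(=O)OC/[C:4](=[CH:9]\OC(=O)OC)[O:3][OH:1]`. The forecaster reasoned at once that the end oxygen O1 would reach for H9 on the neighbouring carbon C9. As drawn, from left to right, this step is a 1,4-shift of a hydrogen from the syn alkyl group of a carbonyl oxide to its end oxygen.

In the reactant, C4 is double-bonded to O3, O3 carries the formal positive charge and O1 the formal negative charge. C9 bears H9, a second hydrogen and a carbonate oxygen, and the other arm on C4 is a methylene with a carbonate of its own. In the product, the former H9 is bonded to O1: H9-O1 forms, H9-C9 breaks, C9-C4 rises to a double bond and C4-O3 drops to a single bond.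

The forecaster reasoned that the barrier would depend on the strength of the H9-C9 bond, on the ease of bringing H9 to O1 and on the stabilization of the new double bond. It argued that lone-pair donation from the carbonate oxygen on C9 should weaken the H9-C9 bond. The forecaster reasoned that the same oxygen would conjugate with the double bond in the product. It expected a barrier below that of a plain alkyl carbonyl oxide. The forecaster judged that the methylene arm on C4 would stay a spectator. Bringing H9 round to O1 should still cost some energy, the forecaster thought. The forecaster concluded that the oxygen on C9 would push the barrier down. The forecaster pictured the breaking and making of bonds at H9 as roughly synchronous. It expected the carbon-hydrogen bond to be stretched well past its normal length and the new oxygen-hydrogen bond to remain clearly longer than a finished hydroxyl bond. That geometry should place the transition state in the middle of the path.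

The calculation locates a saddle point with a single imaginary frequency of 1566i cm-1, and the path has a single stage. The bond to be broken enters with H9-C9 measuring 1.10 Å at the reactant end of the path. The stretched geometry has H9-C9 measuring 1.35 Å at the transition state; the forecast of 1.32 Å for H9-C9 came out 0.03 Å too short, which counts as a hit. On the oxygen side the optimised structure has H9-O1 measuring 1.35 Å; the forecast of 1.28 Å for H9-O1 came out 0.07 Å too short, which counts as a hit. The finished bond comes with H9-O1 measuring 0.97 Å at the product end of the path.

How far have the bonds come? Charges are IAO charges and bond orders are Wiberg bond orders in the IAO basis, at B3LYP-D3(BJ)/def2-SVP. The moving hydrogen is held by a bond order of 0.38 for H9-O1 at the transition state and a bond order of 0.48 for H9-C9. The heavy-atom frame shows a bond order of 1.28 for C9-C4 and a bond order of 1.33 for C4-O3. H9-O1 has covered 43% of the way to its product bond order, and H9-C9 has covered 46% of the way to its product bond order. The two forming and breaking bonds have made 45% of their change in bond order on average. The blind forecast that the transition state would be central holds: the transition state is central. At the transition state, H9-C9 and H9-O1 are about equally far along. In the motion across the saddle, H9-O1 makes up 61% of the stretching of the two forming and breaking bonds in the imaginary mode, and H9-C9 makes up 39% of the stretching of the two forming and breaking bonds in the imaginary mode.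

The charges on the three atoms at the reacting centre come next. The moving hydrogen appears as H9 with a charge of 0.18 e at the reactant end of the path and as H9 with a charge of 0.25 e at the transition state. The receiving oxygen appears as O1 with a charge of -0.44 e at the reactant end of the path and as O1 with a charge of -0.38 e at the transition state. The carbon that gives up the hydrogen appears as C9 with a charge of -0.07 e at the reactant end of the path and as C9 with a charge of -0.14 e at the transition state.

That leaves the energies. Energies are given in electronic energy at ωB97M-V/def2-TZVP//B3LYP-D3(BJ)/def2-SVP in the gas phase, unless something else is named, and a barrier is counted from the minimum at the reactant end of the path. The step as a whole comes with a reaction energy in electronic energy between the minima at the two ends of the path at ωB97M-V/def2-TZVP//B3LYP-D3(BJ)/def2-SVP in the gas phase that comes to -16.2 kcal/mol. Two continuum media give a view of the climb. Going from the gas phase to the SMD (solvation model based on density) continuum model of acetonitrile at B3LYP-D3(BJ)/def2-SVP, in electronic energy, raises the barrier, counted from the reactant at its lowest located minimum, by 1.4 kcal/mol. Going from the gas phase to the SMD (solvation model based on density) continuum model of toluene at B3LYP-D3(BJ)/def2-SVP, in electronic energy, moves the barrier, counted from the reactant at its lowest located minimum, by 0.7 kcal/mol, which counts as about the same. Back in the gas phase, the climb itself remains. With the saddle point and the minima on both sides kept as optimised at B3LYP-D3(BJ)/def2-SVP, the barrier in electronic energy above the minimum at the reactant end of the path in the gas phase comes to 16.7 kcal/mol at B3LYP-D3(BJ)/def2-SVP, 18.4 kcal/mol at B3LYP-D3(BJ)/def2-TZVP, 18.9 kcal/mol at ωB97X-D/6-311+G(d,p), 18.2 kcal/mol at ωB97X-D/def2-TZVP and 16.9 kcal/mol at ωB97M-V/def2-TZVP; the blind forecast of 15.0 kcal/mol for the barrier in electronic energy above the minimum at the reactant end of the path at ωB97M-V/def2-TZVP//B3LYP-D3(BJ)/def2-SVP in the gas phase came out 1.9 kcal/mol too low, which counts as a hit.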